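`FC(F)(F)[C:7]([CH2:5][CH2:8][C:2](c1ccccc1)=[CH2:4])=[CH2:6]`

The case under discussion is an open-chain molecule with an alkene unit at each end of a two-carbon link, and each alkene carries one substituent. The trifluoromethyl group sits on C7, and the phenyl ring sits on C2. C7 is double-bonded to the methylene end C6, and C2 is double-bonded to the methylene end C4. The link between C7 and C2 consists of the methylene carbons C5 and C8, with C5 bonded to C7 and C8 bonded to C2. The step as drawn is `FC(F)(F)[C:7]([CH2:5][CH2:8][C:2](c1ccccc1)=[CH2:4])=[CH2:6]>>FC(F)(F)[C:7](=[CH2:5])[CH2:6][CH2:4][C:2](c1ccccc1)=[CH2:8]`.

Reading the two sides against each other, C8-C5 breaks and C4-C6 forms. In the same step, C2-C8 rises to a double bond, C5-C7 rises to a double bond, C4-C2 drops to a single bond and C7-C6 drops to a single bond. On the right of the arrow, C7 is double-bonded to C5, C2 is double-bonded to C8, and the link between C7 and C2 now runs through C6 and C4. Each substituent stays on its carbon. C2 is the central atom of the three-carbon unit C4, C2, C8, and C7 is the central atom of the unit C6, C7, C5. The new bond joins one end of each unit, and the bond that is lost joins the other two ends. Read with the labels set aside, both sides are the same constitution, `C=C(CCC(=C)C(F)(F)F)c1ccccc1`.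

The step drawn here, read from left to right, is a Cope rearrangement.

In the calculation, the transition state has the reacting atoms C4, C2, C8, C5, C7 and C6 in a ring of six atoms, with a boat shape. Where along the path does this transition state lie? How high does it stand? And do C8-C5 and C4-C6 change together or one after the other?

Throughout, the level is B3LYP-D3(BJ)/def2-SVP in the gas phase and the energies are given in electronic energy, unless something else is named; a barrier is counted from the minimum at the reactant end of the path. Also, bond orders are Wiberg bond orders in the IAO basis and charges are IAO charges.

Along the path from the reactant end, the pairs to watch are C4 with C6 and C8 with C5. 4% into the stretch of the path in which the bonds change, the electronic energy at B3LYP-D3(BJ)/def2-SVP in the gas phase stands at 17.2 kcal/mol above the minimum at the reactant end of the path; C4-C6 is 2.56 Å long (bond order 0.06), C8-C5 is 1.64 Å long (0.92).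

What does the path look like on the way to the top? The path has a single stage, and the transition state lies at 50% of the stretch of the path in which the bonds change. Judged by how far the bond changes have come, the transition state is central. The climb comes out as a barrier of 37.7 kcal/mol in electronic energy above the minimum at the reactant end of the path at B3LYP-D3(BJ)/def2-SVP in the gas phase, and beside it stands a barrier of 43.6 kcal/mol in electronic energy above the minimum at the reactant end of the path at ωB97M-V/def2-TZVP//B3LYP-D3(BJ)/def2-SVP in the gas phase.

Turning to the question of sequence, C4-C6 is half changed at 51% of the stretch of the path in which the bonds change, and C8-C5 is half changed at 47% of that stretch.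

Beyond the saddle point, attention stays on the same two pairs of atoms. 75% into the stretch of the path in which the bonds change, the electronic energy at B3LYP-D3(BJ)/def2-SVP in the gas phase stands at 28.4 kcal/mol above the minimum at the reactant end of the path; C4-C6 is 1.83 Å long (bond order 0.81), C8-C5 is 2.37 Å long (0.15). At 75% of that stretch the path is not yet at its end: the energy there lies 27.3 kcal/mol above the minimum at the product end of the path. The calculation gives a reaction energy of 1.1 kcal/mol in electronic energy between the minima at the two ends of the path at B3LYP-D3(BJ)/def2-SVP in the gas phase.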